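Start with what sits where in the two molecules. In `C[CH2:5][CH2:6][OH:1]` the hydroxyl group sits on C6, and C6 is joined to C5, a methylene carbon that carries the chain's methyl group. In `[N:8]#[C:3][NH2:4]` the amino nitrogen N4 carries H4 and is joined to C3, and C3 is tied by a triple bond to N8, which has no hydrogen as drawn. The two hydrogens that matter are H1 on O1 and H4 on N4. The drawn products are `[CH2:6]=[O:1]`, built from C6 and O1, `C[CH3:5]`, built from C5 and its methyl group with H4 added, and `[NH:8]=[C:3]=[NH:4]`, which is the second partner with the former H1 on N8 and with H4 gone. So two bonds form, C5-H4 and H1-N8, and three break: N4-H4, O1-H1 and C6-C5. C6-O1 rises to a double bond, N4-C3 rises to a double bond, and C3-N8 drops to a double bond. Going round the atoms C5, H4, N4, C3, N8, H1, O1 and C6 gives the ring of eight atoms of the transition state.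

From these structures the forecaster reasoned that the hydroxyl hydrogen would be the easiest part to move. It reasoned that N8 would be a basic site for H1 and that the shift should leave alkoxide-like character on O1. That character should push electron density into C6 and weaken C6-C5, so O1-H1 was expected to change before C6-C5. The forecaster thought the transfer of H4 onto a saturated carbon and the carbon-carbon cleavage would be the costly parts. Those two events should come late, so the transition state should sit toward the product side and count as late. The forecaster argued that the shift from O1 could be largely complete before the heavy atoms parted, so a path in two stages should result: a hydrogen shift, then fragmentation. The forecaster concluded that the barrier would be high, since a carbon-carbon bond would break with only limited repayment from the new carbonyl and carbodiimide.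

Now to the calculation, which follows these eight atoms from one end of the path to the other. Barriers are counted from the complex of the two partners; unless something else is named they are given in electronic energy, in the gas phase, at B3LYP-D3(BJ)/def2-SVP. By bond order is meant the Wiberg bond order in the IAO basis, by charge the IAO charge.

Begin near the start of the stretch in which the bonds move. The things to look at are the gap from each hydrogen to its new partner, H4 to C5 and H1 to N8, and the length of C6-C5, the bond that has to give way. 1% into the stretch of the path in which the bonds change, the electronic energy at B3LYP-D3(BJ)/def2-SVP in the gas phase stands at 23.5 kcal/mol above the complex of the two partners; C5-H4 is 1.87 Å long (bond order 0.04), H1-N8 is 1.78 Å long (0.08), N4-H4 is 1.01 Å long (0.83), O1-H1 is 0.97 Å long (0.78), C6-C5 is 1.73 Å long (0.92).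

The next thing to find is the top of the climb. Where along the stretch does it lie? The transition state comes at 54% of the stretch of the path in which the bonds change. As for its character, the blind forecast that the transition state would be late does not hold: judged by how far the bond changes have come, the transition state is central.

How high is that top? The climb comes out as a barrier in electronic energy above the complex of the two partners at B3LYP-D3(BJ)/def2-SVP in the gas phase that comes to 67.7 kcal/mol. Beside it stands a barrier in electronic energy above the complex of the two partners at ωB97M-V/def2-TZVP//B3LYP-D3(BJ)/def2-SVP in the gas phase that comes to 73.9 kcal/mol. On the height, the blind forecast of 62.0 kcal/mol for the barrier in electronic energy above the complex of the two partners at B3LYP-D3(BJ)/def2-SVP in the gas phase was 5.7 kcal/mol too low.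

Which of the bonds moves when? Take C6-C5 and O1-H1, the two breaking bonds on the hydroxyl-bearing molecule. C6-C5 is half changed at 49% of the stretch of the path in which the bonds change, and O1-H1 is half changed at 67% of that stretch. The sequence of that pair: the blind forecast that O1-H1 would change before C6-C5 along the path does not hold: along the path C6-C5 changes before O1-H1. At the transition state, C6-C5 is further along than O1-H1.

Then there is the hydrogen on its way from oxygen to nitrogen, where one bond is lost and another is made. For that hydrogen, along the path O1-H1 and H1-N8 change together. And the shape of the whole path? The blind forecast that the path would run in two stages does not hold: the path has a single stage.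

Past the saddle, the thing to look at is what remains of N4-H4 and C6-C5, and how far H1 has crossed to N8. 74% into the stretch of the path in which the bonds change, the electronic energy at B3LYP-D3(BJ)/def2-SVP in the gas phase stands at 53.9 kcal/mol above the complex of the two partners; C5-H4 is 1.10 Å long (bond order 0.79), H1-N8 is 1.20 Å long (0.56), N4-H4 is 1.81 Å long (0.07), O1-H1 is 1.37 Å long (0.27), C6-C5 is 2.27 Å long (0.12). At 74% of that stretch the path is not yet at its end: the energy there lies 39.9 kcal/mol above the minimum at the product end of the path. The calculation gives a 14.0 kcal/mol reaction energy in electronic energy between the minima at the two ends of the path at B3LYP-D3(BJ)/def2-SVP in the gas phase.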